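Notes on one step, written for later. The forecaster saw the structures, the list of bonds that change, the level and the medium, and it saw no number of the calculation. The step as drawn: `[C-:7]#[O+:8].[H]/N=[CH:4]/[NH:6]C>>[H]/N=[CH:4]/[C:7](=[O:8])[NH:6]C`. Partner A is `[C-:7]#[O+:8]`, which bears C7 and O8, and partner B is `[H]/N=[CH:4]/[NH:6]C`, which bears C4 and N6.

Reading the drawing comes before anything else. Two bonds form, C7-C4 and N6-C7, and N6-C4 breaks, so C7 ends up bonded to both C4 and N6. C7-O8 is drawn as a triple bond on the left and as a double bond on the right. The double bond from C4 to the other nitrogen and the methyl group on N6 are drawn unchanged. Partner B holds the one bond that has to break, and partner A brings only C7 and O8.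

Now the forecaster's reasoning, from those structures alone. The forecaster pictured partner A slipping into N6-C4 through C7. It reasoned that C7 would have to play two roles at once. Its lone pair should push into C4, and its empty orbital should accept the lone pair of N6. The forecaster argued that the strong triple bond and the delocalised lone pair of N6 would make this reorganisation costly, and that C4 would be only a moderate target. That cost should show up in the barrier. The forecaster pictured a tight triangle of C4, N6 and C7. It reasoned that N6 giving into C7 should lead, so N6-C7 should already be short; N6-C4 should be stretched yet still present. The forecaster judged that the new bonds should make the reaction exothermic. It concluded that the costly climb and this gain should partly offset, and that the transition state should be central.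

On to the calculation, with geometry ahead of any energy. It locates a saddle point with a single imaginary frequency of 695i cm-1, and along the path the bonds change in one stage.

For the new bond to N6, the path ends with N6-C7 at 1.36 Å at the product end of the path, and the optimised saddle point has N6-C7 at 1.62 Å at the transition state. The forecast of 1.65 Å for N6-C7 came out 0.03 Å too long, which counts as a hit.

The path starts with N6-C4 at 1.37 Å at the reactant end of the path, and the saddle point has N6-C4 at 1.65 Å at the transition state. The forecast of 1.85 Å for N6-C4 came out 0.20 Å too long.

The remaining side of the ring has C7-C4 at 1.67 Å, and the path ends with C7-C4 at 1.51 Å at the product end of the path. In the motion across the saddle point, of the stretching of the three forming and breaking bonds in the imaginary mode, C7-C4 makes up 28%.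

Lengths alone leave open how far each bond has come, so bond orders are next. By bond order is meant the Wiberg bond order in the IAO basis, by charge the IAO charge, at B3LYP-D3(BJ)/def2-SVP. Around the ring the structure carries C7-C4 with a bond order of 0.67 at the transition state, N6-C7 with a bond order of 0.72 and N6-C4 with a bond order of 0.66. Outside the ring stands C7-O8 with a bond order of 2.00. How far has each bond come? C7-C4 has covered 69% of the way to its product bond order; N6-C7 has covered 57% of the way to its product bond order; N6-C4 has covered 45% of the way to its product bond order. By this measure the guess that N6-C7 would lead does not hold: C7-C4 has come further. On average the three forming and breaking bonds stand at 57% of their change in bond order, with a synchronicity of 0.90 at the transition state. The blind forecast that the transition state would be central holds: the saddle point is central.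

Then the electrons: how much moves between the partners, and where. Partner B has given up 0.06 e of charge at the transition state, and partner A has taken up 0.06 e of charge at the transition state. The charge on the new centre goes from 0.15 e on C7 at the reactant end of the path to 0.27 e on C7 at the transition state. The nitrogen goes from -0.31 e on N6 at the reactant end of the path to -0.25 e on N6 at the transition state. Among the frontier orbitals, the gap from the HOMO of partner B to the LUMO of partner A at B3LYP-D3(BJ)/def2-SVP, 5.3 eV, is smaller than the gap from the HOMO of partner A to the LUMO of partner B at B3LYP-D3(BJ)/def2-SVP, 11.4 eV.

Last comes the energy. For all that follows, the level is ωB97M-V/def2-TZVP//B3LYP-D3(BJ)/def2-SVP in the gas phase and the energies are given in electronic energy, unless something else is named; a barrier is counted from the separated molecules. Splitting the climb by partner, the electronic distortion energy of partner B at B3LYP-D3(BJ)/def2-SVP in the gas phase, 38.8 kcal/mol, is larger than that of partner A, 3.4 kcal/mol. The 3.4 kcal/mol of electronic energy to distort partner A, the 38.8 kcal/mol of electronic energy to distort partner B and the electronic interaction energy of 26.8 kcal/mol between them add up to the barrier of 69.0 kcal/mol in electronic energy above the separated molecules at B3LYP-D3(BJ)/def2-SVP in the gas phase. The figure to keep in these notes is a barrier in electronic energy above the separated molecules at ωB97M-V/def2-TZVP//B3LYP-D3(BJ)/def2-SVP in the gas phase that comes to 76.6 kcal/mol. The blind forecast of 54.0 kcal/mol for the barrier in electronic energy above the separated molecules at ωB97M-V/def2-TZVP//B3LYP-D3(BJ)/def2-SVP in the gas phase came out 22.6 kcal/mol too low.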